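`O=[C:2]=[CH:1]Cl.c1csc([CH:9]=[O:4])c1>>O=[C:2]1[C@H:1](Cl)[C@H:9](c2cccs2)[O:4]1`

`O=[C:2]=[CH:1]Br.c1csc([CH:9]=[O:4])c1>>O=[C:2]1[C@@H:1](Br)[C@@H:9](c2cccs2)[O:4]1`

The pair shown is made of two reactions of a single class: from left to right as drawn, a [2+2] cycloaddition of a ketene with a carbonyl compound to a beta-lactone each time.

The chloro member and the bromo member share one aldehyde on the left-hand side: its carbon C9 carries a thiophene ring and a hydrogen and is double-bonded to O4. Beside it in each member stands a ketene, in which C1 is double-bonded to C2 and C2 is double-bonded to an oxygen atom. Each left-hand side holds two separate molecules, and each right-hand side holds one, built around a four-membered ring. That ring runs through C1, C2, O4 and C9, and the oxygen on C2 lies outside it as a carbonyl oxygen. In both members, C1-C9 forms between a ketene carbon and the aldehyde carbon, and C2-O4 forms between the other ketene carbon and the aldehyde oxygen. Of the double bonds on the left-hand side, C1-C2 drops to a single bond, and C9-O4 drops to a single bond. The one group changed is the halogen atom: chlorine in the chloro member, bromine in the bromo member. On the left-hand side it sits directly on C1, an atom whose bonds change. On the right-hand side it is still on C1, now a ring carbon bonded to C2 and C9.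

Structures are not part of the comparison: reactants and products are the gas-phase ones in both media; the level B3LYP-D3(BJ)/def2-SVP and electronic energy are common to the four reaction energies; both reaction energies are defined alike: the difference between the separate, relaxed molecules of the two sides, with the left-hand side subtracted; reaction energies are ranked with their signs, the more negative being the lower, and not ranked at 1.0 kcal/mol or less apart. In the gas phase the reaction energy of the chloro member is -30.8 kcal/mol and that of the bromo member -29.2 kcal/mol; the difference comes to 1.6 kcal/mol, and the lower value belongs to the chloro member. In a conductor-like polarizable continuum model of acetonitrile, -31.3 kcal/mol is computed as the reaction energy of the chloro member, -29.8 kcal/mol as that of the bromo member; the difference comes to 1.5 kcal/mol, and the lower value belongs to the chloro member. The difference, the bromo member's reaction energy less the chloro member's, is what a formal exchange would cost or give: the bromo member's reaction forwards together with the chloro member's backwards. The step from the gas phase to the conductor-like model of acetonitrile changes the reaction energy of the chloro member by -0.5 kcal/mol and that of the bromo member by -0.6 kcal/mol; the difference between the two changes by 0.1 kcal/mol, from +1.6 kcal/mol to +1.5 kcal/mol. For 461 pairs from 357 reactions of the class, the median sizes are 0.5 kcal/mol for the shift of a reaction energy and 0.3 kcal/mol for the change of a difference; in eight pairs out of ten the change stays at 0.8 kcal/mol or less; ranking is possible in the gas phase for 393 pairs: in the conductor-like model of acetonitrile the ranking comes out the same in 383, opposite in none, too close to call in 10; this pair was itself counted. Looking ahead to the next pair of this class, the difference in the conductor-like model of acetonitrile can be put equal to the one in the gas phase, a rule that is off by 0.8 kcal/mol or less eight times out of ten; of the 393 ranked pairs the ranking survives in 383; single reaction energies are shifted more, but less than twice as much: 0.5 kcal/mol against 0.3 kcal/mol in the median; whether the continuum model is right in itself, these counts do not say. Held against that rule, this pair's difference changes by 0.1 kcal/mol, within the rule's 0.8 kcal/mol; the ranking is the same both times: the chloro member lies lower in the gas phase and in the conductor-like model of acetonitrile.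

How often such an estimate holds was counted on some computed cases of the class; for further cases it may hold less often.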